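For `C=[C:6]([OH:9])[CH2:5][C:7](N)=O>>C=[C:6]=[CH2:5].N[C:7](=O)[OH:9]`, with C7-O9 to be made and C5-C7 and C6-O9 to be broken, what barrier does the calculation give for this step? This step is classed by the bonds that change in it: a carbon-oxygen bond forms, a carbon-carbon bond breaks, a carbon-oxygen bond breaks and a carbon-carbon single bond becomes a double bond; the other members are steps that start from one molecule, taken from two public data sets and computed anew, that share this pattern. Of a structure only the changing bonds, and which of them have an atom in common, decide on membership; 10 non-hydrogen atoms is the largest member's size. The reactant is an open chain of four carbon atoms, an enol at one end and a primary amide at the other. C6 carries the hydroxyl group with O9, a double bond to an unlabelled terminal methylene carbon, and a single bond to C5. C5 is a methylene group that links C6 to C7. C7 is the amide carbon, and it bears an amino group and a carbonyl oxygen. The hydroxyl group with O9 passes from C6 to C7, and C5-C6 rises to a double bond. At the saddle point C5, C6, O9 and C7 form a ring of four atoms. The one reactant gives two molecules. In allene, C6 is new as the centre of two double bonds, and C5 is now a terminal methylene carbon. In carbamic acid, C7 newly bears a hydroxyl group beside its amino group and carbonyl oxygen. Gas phase, electronic energies, barriers from the minimum at the reactant end of the path; the geometries come from B3LYP-D3(BJ)/def2-SVP. At M06-2X/def2-TZVP this step's barrier is 93.4 kcal/mol, at ωB97M-V/def2-TZVP 91.7 kcal/mol: a move by -1.7 kcal/mol. Its class, 343 steps computed alike, has a median of -2.2 kcal/mol for that change, with eight of ten from -3.1 kcal/mol to -0.5 kcal/mol: this step lies inside that span. Add the class's median to a barrier at M06-2X/def2-TZVP: in eight of ten or more of these steps the sum lay within 1.7 kcal/mol of the barrier at ωB97M-V/def2-TZVP; on a next step of the class allow for as much. Left as it stands, this step's 93.4 kcal/mol at M06-2X/def2-TZVP lies 1.7 kcal/mol from its barrier at ωB97M-V/def2-TZVP; the sum with the median, 91.2 kcal/mol, is 0.5 kcal/mol off, within the allowance. This step is itself among the 343 steps counted.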